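Notes to self on `C[C@H:2](c1ccc(Cl)cc1)/[CH:4]=[CH:7]\[CH:8]=[CH2:5]>>C/[C:2](c1ccc(Cl)cc1)=[CH:4]/[CH:7]=[CH:8]\[CH3:5]`. Start with what sits around the reacting atoms. C2 is a saturated carbon carrying H2, a methyl group, a para-chlorophenyl ring and C4. C4 opens a diene chain that runs through C7 and C8 to the terminal methylene C5. As drawn, H2-C2 breaks and H2-C5 forms. C2-C4 rises to a double bond and C4-C7 drops to a single bond. C7-C8 rises to a double bond and C8-C5 drops to a single bond. C5 ends up as a methyl carbon, and the new double bond at C2 stands next to the aryl ring in `C/C=C\C=C(\C)c1ccc(Cl)cc1`.

What would one guess from the structures alone? The forecaster reasoned that the methyl and aryl groups on C2 would stabilise the character developing there as the hydrogen leaves. It expected this to bring the barrier below that of an unsubstituted pentadiene. The forecaster judged that a hydrogen bridging two carbons in a tight cyclic arrangement should still be costly. For the reaction energy, the forecaster argued that the product should profit from an internal diene, a trisubstituted double bond and conjugation with the ring. It thought that a group placed cis to the chain would take some of this back, and it expected a clearly exothermic step.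

Now the numbers, and first the convention: barriers are counted from the reactant at its lowest located minimum; unless something else is named they are given in electronic energy, in the gas phase, at ωB97M-V/def2-TZVP//B3LYP-D3(BJ)/def2-SVP. On that footing the hydrogen shift has a 37.8 kcal/mol barrier in electronic energy above the reactant at its lowest located minimum at ωB97M-V/def2-TZVP//B3LYP-D3(BJ)/def2-SVP in the gas phase. On the height of the climb, the blind forecast of 32.0 kcal/mol for the barrier in electronic energy above the reactant at its lowest located minimum at ωB97M-V/def2-TZVP//B3LYP-D3(BJ)/def2-SVP in the gas phase came out 5.8 kcal/mol too low. For the other side of the step the calculation finds a reaction energy of -4.9 kcal/mol in electronic energy between the separate, relaxed molecules of the two sides at ωB97M-V/def2-TZVP//B3LYP-D3(BJ)/def2-SVP in the gas phase. The blind forecast of -9.0 kcal/mol for the reaction energy in electronic energy between the separate, relaxed molecules of the two sides at ωB97M-V/def2-TZVP//B3LYP-D3(BJ)/def2-SVP in the gas phase came out 4.1 kcal/mol too low.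

The starting point of the count is a choice of its own. Counting from the end of the path itself yields a 35.8 kcal/mol barrier in electronic energy above the minimum at the reactant end of the path at ωB97M-V/def2-TZVP//B3LYP-D3(BJ)/def2-SVP in the gas phase.

Then the level, same geometries throughout: with the saddle point and the minima on both sides kept as optimised at B3LYP-D3(BJ)/def2-SVP, the barrier in electronic energy above the reactant at its lowest located minimum in the gas phase comes to 33.3 kcal/mol at B3LYP-D3(BJ)/def2-SVP, 31.2 kcal/mol at PBE0-D3(BJ)/def2-SVP, 37.1 kcal/mol at ωB97X-D/6-311+G(d,p) and 37.8 kcal/mol at ωB97M-V/def2-TZVP. Taking the shifts one at a time, set against B3LYP-D3(BJ)/def2-SVP, PBE0-D3(BJ)/def2-SVP//B3LYP-D3(BJ)/def2-SVP lowers the barrier, counted from the reactant at its lowest located minimum, by 2.1 kcal/mol, both in electronic energy in the gas phase. For the range-separated functional, set against B3LYP-D3(BJ)/def2-SVP, ωB97X-D/6-311+G(d,p)//B3LYP-D3(BJ)/def2-SVP raises the barrier, counted from the reactant at its lowest located minimum, by 3.8 kcal/mol, both in electronic energy in the gas phase.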